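Look at the two structures the way the forecaster did, with nothing else at hand. The forecaster reasoned that neither molecule would be a good donor of electrons. It reasoned that the cyano group should pull density out of the three-atom unit, and that the two carbonyl groups and the fluorine should do the same to the ring double bond. The forecaster concluded that the stabilising exchange of charge between the molecules would be weak, so the barrier should lie above that of a simpler pair of the same kind. It thought that the ring carbons would have to pyramidalise and should give up some conjugation with the carbonyl groups, which would add to the cost. The forecaster assumed that the entropy price of bringing the two molecules into a ring would be paid in part before the climb begins. What about the geometry? The forecaster expected the carbon end of the three-atom unit to be the more developed contact at the saddle point, and it expected the oxygen end to stay at the greater distance. Given its estimate of the barrier and of the driving force, the forecaster judged that the transition state would be central in character.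

Now let us name things properly. In the calculation, partner A is `N#C[C:6]#[N+:8][O-:5]`, which bears O5, C6 and N8, and partner B is `O=C1[CH:1]=[CH:7]C(=O)C(F)=C1`, which bears C1 and C7. Read the drawn structures with me. C6 carries the cyano group and is joined to N8, which is joined to O5. C1 and C7 are the two ring carbons of the double bond that bears only hydrogens. C6-C1 forms and O5-C7 forms, so a new five-membered ring is fused onto the six-membered one, as you see in `N#CC1=NO[C@@H]2C(=O)C(F)=CC(=O)[C@H]12`. At the saddle point the reacting atoms make a ring of five atoms.

How close have the partners come there? Take the carbon-carbon contact to begin with: the optimised structure shows a C6-C1 distance of 2.16 Å at the transition state. On this distance, the forecast of 2.20 Å for C6-C1 came out 0.04 Å too long, which counts as a hit. And the oxygen end? There you find an O5-C7 distance of 2.32 Å. The forecast of 2.40 Å for O5-C7 came out 0.08 Å too long, which counts as a hit. For scale, the finished ring has a C6-C1 distance of 1.52 Å at the product end of the path and an O5-C7 distance of 1.47 Å.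

How high is the climb? You need a convention before any energy is quoted: the level is ωB97M-V/def2-TZVP//B3LYP-D3(BJ)/def2-SVP in the gas phase and the energies are given in free energy (harmonic, 1 M), unless something else is named; a barrier is counted from the complex of the two partners. The cycloaddition then comes with an 18.3 kcal/mol barrier in free energy (harmonic, 1 M) above the complex of the two partners at ωB97M-V/def2-TZVP//B3LYP-D3(BJ)/def2-SVP in the gas phase. As to that height, the blind forecast of 22.0 kcal/mol for the barrier in free energy (harmonic, 1 M) above the complex of the two partners at ωB97M-V/def2-TZVP//B3LYP-D3(BJ)/def2-SVP in the gas phase came out 3.7 kcal/mol too high. Beyond the saddle point the path ends in the fused product, with a -32.2 kcal/mol reaction energy in free energy (harmonic, 1 M) between the minima at the two ends of the path at ωB97M-V/def2-TZVP//B3LYP-D3(BJ)/def2-SVP in the gas phase.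

One question is left: where on the way from reactants to product does the saddle point lie? Distances alone do not tell you, and bond orders are the tool. A word on definitions: the charges are IAO charges and the bond orders are of Wiberg's kind, in the IAO basis, at B3LYP-D3(BJ)/def2-SVP. Counted this way, C6-C1 has made 32% of its change in bond order at the transition state, and O5-C7 has made 24% of its change in bond order. For the pair as a whole, the two forming bonds have made 28% of their change in bond order on average. Regarding the position of the saddle point, the blind forecast that the transition state would be central does not hold: the saddle point is early.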